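The forecaster's first thought on seeing the structures was that the two carbon ends of the ylide would be unequal. The step in question is `C/[N+:5]([CH2-:6])=[CH:7]\[C:1](C)=O.c1cc([C:3]#[CH:8])co1>>C[N:5]1[CH2:6][C:3](c2ccoc2)=[CH:8][C@H:7]1[C:1](C)=O`. The step drawn here, read from left to right, is a 1,3-dipolar cycloaddition of an azomethine ylide to an alkyne. Partner A is `[CH2-:6]/[N+:5](C)=[CH:7]/[C:1](C)=O`, which bears C1, N5, C6 and C7, and partner B is `[CH:8]#[C:3]c1ccoc1`, which bears C3 and C8. C7 bears the acetyl group, and C6 is a bare methylene end. C3 bears the furan ring, and C8 bears a hydrogen. Two bonds form, C7-C8 and C6-C3. The product carries a five-membered ring.

What could a reader of structures say with no calculation at hand? The forecaster reasoned that C6 had no stabilizing group and would be the more reactive end. C7 should be less reactive, since its charge should spread into the acetyl group. The forecaster concluded that C6-C3 would be clearly the shorter forming bond at the transition state, with C7-C8 still long. The forecaster judged that a weakly stabilized ylide and a fairly unpolarized alkyne would meet across a modest orbital gap. It reasoned from that gap toward a figure for the barrier, counted from the complex of the two partners. The forecaster expected both forming bonds to stay long and the alkyne to bend only slightly, so the transition state should sit early.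

Each of those claims needs a number, and the height of the climb has to be settled first. The terms of that question come before any figure: energies are given in electronic energy at ωB97M-V/def2-TZVP//B3LYP-D3(BJ)/def2-SVP in the gas phase and a barrier is counted from the complex of the two partners, unless something else is named. From the separated molecules, the calculation gives a 3.1 kcal/mol barrier above the separated molecules, in electronic energy at B3LYP-D3(BJ)/def2-SVP in the gas phase. Counted from the complex of the two partners, the climb comes out as a 10.7 kcal/mol barrier above the complex of the two partners, in electronic energy at ωB97M-V/def2-TZVP//B3LYP-D3(BJ)/def2-SVP in the gas phase. The blind forecast of 14.0 kcal/mol for the barrier in electronic energy above the complex of the two partners at ωB97M-V/def2-TZVP//B3LYP-D3(BJ)/def2-SVP in the gas phase came out 3.3 kcal/mol too high.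

And the energy of the whole step? The two ends of the path are separated by a -67.2 kcal/mol reaction energy between the minima at the two ends of the path, in electronic energy at ωB97M-V/def2-TZVP//B3LYP-D3(BJ)/def2-SVP in the gas phase.

What does reaching the saddle point cost each partner? The electronic distortion energy of partner A at B3LYP-D3(BJ)/def2-SVP in the gas phase, 7.9 kcal/mol, is smaller than that of partner B, 9.9 kcal/mol. What comes back from their contact? The calculation sets an electronic interaction energy of -14.8 kcal/mol between the two distorted partners at the transition state at B3LYP-D3(BJ)/def2-SVP in the gas phase against that cost.

Which orbitals face each other across the pair? Partner A has the HOMO of partner A at -5.2 eV at B3LYP-D3(BJ)/def2-SVP and the LUMO of partner A at -1.5 eV at B3LYP-D3(BJ)/def2-SVP. Partner B has the HOMO of partner B at -6.4 eV at B3LYP-D3(BJ)/def2-SVP and the LUMO of partner B at -0.5 eV at B3LYP-D3(BJ)/def2-SVP. The two crossings are a gap of 4.7 eV from the HOMO of partner A to the LUMO of partner B at B3LYP-D3(BJ)/def2-SVP and a gap of 4.9 eV from the HOMO of partner B to the LUMO of partner A at B3LYP-D3(BJ)/def2-SVP.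

Now the geometry of the saddle point, one bond at a time. The optimised structure has a C7-C8 distance of 2.40 Å at the transition state. The forecast of 2.45 Å for C7-C8 came out 0.05 Å too long, which counts as a hit. The second new bond stands at a C6-C3 distance of 2.36 Å. The forecast of 2.20 Å for C6-C3 came out 0.16 Å too short.

Where do these two bonds have to arrive? Their destination is a C7-C8 distance of 1.51 Å at the product end of the path and a C6-C3 distance of 1.51 Å.

How much bonding do the distances at the saddle point hold? Distances alone leave that open, and a measure has to be named: bond orders are Wiberg bond orders in the IAO basis and charges are IAO charges, at B3LYP-D3(BJ)/def2-SVP. The saddle point carries a C7-C8 bond order of 0.24 at the transition state and a C6-C3 bond order of 0.25.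

Has charge passed between the partners by then? Partner A has given up 0.12 e of charge at the transition state, and partner B has taken up 0.12 e of charge at the transition state.

How much of the change in bonding is done at the saddle point? C7-C8 has covered 24% of the way to its product bond order at the transition state, and C6-C3 has covered 25% of the way to its product bond order. On average the two forming bonds stand at 25% of their change in bond order. The two new bonds share a synchronicity of 0.98 at the transition state. Along the path the bonds change in one stage. The blind forecast that the transition state would be early holds: the saddle point is early.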